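Through which transition state, and over what barrier, does the step `CC[C:4](=[CH2:5])[N-:9][N+:2]#[C:8]C>>CC[C:4]1=[N:9][N:2]=[C:8](C)[CH2:5]1` run?

C8-C5 has to form, and no bond has to break outright. In the same step C8-N2 drops to a double bond, C4-C5 drops to a single bond and N9-C4 rises to a double bond. The formal charges on N2 and N9 are gone in the product, and the open chain C4, N9, N2, C8, C5 has become a five-membered ring. As drawn, from left to right, this step is a 1,5-electrocyclisation of an N-vinyl nitrile imine. C4 bears an ethyl group, C8 bears a methyl group, and C5 is a bare methylene end. The open questions are how far apart C8 and C5 stand at the transition state, how much of the new bond exists there, and which of the two ends changes its charge on the way.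

Charges are IAO charges and bond orders are Wiberg bond orders in the IAO basis, at B3LYP-D3(BJ)/def2-SVP. The optimised saddle point has a C8-C5 distance of 2.41 Å at the transition state, and the finished ring has a C8-C5 distance of 1.50 Å at the product end of the path. The new bond carries a bond order of 0.33 for C8-C5 at the transition state, and C8-C5 has made 27% of its change in bond order. Along the chain the calculation has a bond order of 1.33 for N9-C4, a bond order of 1.52 for C4-C5 and a bond order of 2.07 for C8-N2. The link between the two nitrogens carries a bond order of 1.32 for N9-N2. The methylene end C5 has a charge of -0.39 e on C5 at the reactant end of the path and a charge of -0.39 e on C5 at the transition state. Its partner C8 has a charge of 0.00 e on C8 at the reactant end of the path and a charge of 0.07 e on C8 at the transition state. This is an early transition state, and along the path the bonds change in one stage.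

How high is the climb to this point, and where does the step end? Unless something else is named, an energy here is an electronic energy at ωB97M-V/def2-TZVP on geometries from B3LYP-D3(BJ)/def2-SVP in the gas phase, and a barrier is counted from the minimum at the reactant end of the path. For this step the calculation finds a barrier in electronic energy above the minimum at the reactant end of the path at ωB97M-V/def2-TZVP//B3LYP-D3(BJ)/def2-SVP in the gas phase that comes to 14.5 kcal/mol. The path ends, as computed, with a reaction energy of -50.5 kcal/mol in electronic energy between the minima at the two ends of the path at ωB97M-V/def2-TZVP//B3LYP-D3(BJ)/def2-SVP in the gas phase.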